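I begin with what is drawn. One reactant is `[H]/[N:7]=[CH:6]/C`. Its nitrogen N7 is doubly bonded to C6 and bears a hydrogen. C6 bears a methyl group and a hydrogen. The other reactant is `[H]/N=C\[CH:2]=O`. Its C2 is a formyl carbon. It holds an oxygen by a double bond, the hydrogen H2, and a neighbouring carbon that is itself doubly bonded to a nitrogen.

The product is one molecule, `[H]/N=C\[C:2](=O)[NH:7][CH2:6]C`. I set the two sides next to each other and read off the changes. N7-C2 forms. C6-H2 forms. C2-H2 breaks. C6-N7 drops to a single bond. The atoms C2, H2, C6 and N7 make a ring of four atoms at the transition state. C2 keeps its oxygen, and N7 keeps its hydrogen.

What would one expect from the structures alone? The forecaster reasoned that the lone pair on N7 would make it the attacking atom. It reasoned that C2 would be the atom attacked, and that the neighbouring imine group should sharpen this. The forecaster thought that the attack by nitrogen would weaken the formyl bond to hydrogen. It therefore expected H2 to sit between the two carbons with both bonds stretched, and it guessed the distance to C2 would be the shorter of the two. Judged by change in bond order, the forecaster expected the breaking bond to be further along than the forming bond to C6. For the barrier the forecaster argued that the small ring and the acute bridge of the hydrogen should make the step costly, and that no wider relay would be at hand to ease it.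

Now the saddle point. I ask about the hydrogen. The calculation gives C2-H2 at 1.30 Å at the transition state and C6-H2 at 1.52 Å. On the breaking bond: the forecast of 1.35 Å for C2-H2 came out 0.05 Å too long, which counts as a hit. On the forming bond to C6: the forecast of 1.45 Å for C6-H2 came out 0.07 Å too short, which counts as a hit. The remaining contact of the ring is nitrogen to carbon, and the calculation gives N7-C2 at 1.77 Å.

Lengths alone do not tell me how far each bond has come. I need bond orders, and a convention for them: bond orders are Wiberg bond orders in the IAO basis and charges are IAO charges, at B3LYP-D3(BJ)/def2-SVP on the data set's geometries. The calculation finds that N7-C2 has made 47% of its change in bond order at the transition state, and C2-H2 has made 43% of its change in bond order. For these two, at the transition state, N7-C2 and C2-H2 are about equally far along. For the new bond to hydrogen, C6-H2 has made 34% of its change in bond order at the transition state. On the two bonds that hold H2: the blind forecast that C2-H2 would be further along than C6-H2 at the transition state has the numbers leaning in its favour: they put C2-H2 ahead, though not by enough on every measure for a firm call. The former double bond is my next question, and the calculation gives a bond order of 1.21 for C6-N7 at the transition state. Where does the saddle point stand between the two sides? By the calculation, the three forming and breaking bonds have made 41% of their change in bond order on average, and the saddle point is central.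

Which atoms carry charge in the ring? The calculation gives N7 with a charge of -0.50 e at the transition state and C2 with a charge of 0.30 e. The bridging atom is H2 with a charge of 0.05 e.

Only now the energies. For these, the level is B3LYP-D3/TZVP in the gas phase and the energies are given in electronic energy, unless something else is named; a barrier is counted from the separate reactants, each as the data set optimised it on its own. The energies are the RGD1 data set's own, at B3LYP-D3/TZVP; the set assigned the saddle point to this reaction with a trained classifier and reports no path followed from it at a DFT level; bond orders and charges are ours, at B3LYP-D3(BJ)/def2-SVP on the data set's geometries. How high is the climb? The calculation gives a 49.8 kcal/mol barrier in electronic energy at B3LYP-D3/TZVP in the gas phase (above the separate reactants, each as the data set optimised it on its own). On that height: the blind forecast of 38.0 kcal/mol for the barrier in electronic energy at B3LYP-D3/TZVP in the gas phase (above the separate reactants, each as the data set optimised it on its own) came out 11.8 kcal/mol too low. How do the two sides compare? The calculation gives a reaction energy of -39.3 kcal/mol in electronic energy at B3LYP-D3/TZVP in the gas phase (between the molecules of the two sides, each as the data set optimised it on its own). For the way back, the calculation gives a reverse barrier of 89.0 kcal/mol in electronic energy at B3LYP-D3/TZVP in the gas phase (above the product as the data set optimised it on its own).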